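`Br[C:5]([CH:1]=[CH2:9])=[CH2:4].O=C/[CH:2]=[CH:3]/Cl`

Let us draw the ring in which the bonds change: C9, C1, C5, C4, C2, C3, six reacting atoms at the saddle point. The diene `Br[C:5]([CH:1]=[CH2:9])=[CH2:4]` brings four of them, with bromine on C5, and it reacts in its s-cis shape. The other molecule, `O=C/[CH:2]=[CH:3]/Cl`, brings C2, which bears the aldehyde group, and C3, which bears chlorine. Two bonds form: C9-C3 closes at one end of the diene, and C4-C2 closes at the other end. C9-C1 drops to a single bond, C5-C4 drops to a single bond, and C3-C2 drops to a single bond. C1-C5 rises to a double bond. What we get is `O=C[C@@H:2]1[CH2:4][C:5](Br)=[CH:1][CH2:9][C@H:3]1Cl`, a cyclohexene with bromine on its double bond. The transition state we have located is the endo one.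

Now we need an energy, and we fix our convention: what follows is electronic energy at B3LYP-D3(BJ)/def2-SVP in the gas phase wherever nothing else is named, with each barrier counted from the separated molecules. The saddle point and the minima on both sides were optimised at that level, and each further level is a single point on those structures. How high is the barrier at the geometry's own level? What does each change of level do to that number?

We take the shifts one at a time, beginning with the closest relatives by name. For the plain variant with the Pople basis, in electronic energy in the gas phase, the change from B3LYP-D3(BJ)/def2-SVP to B3LYP/6-31G(d)//B3LYP-D3(BJ)/def2-SVP raises the barrier, counted from the separated molecules, by 10.6 kcal/mol. With the dispersion term kept, in electronic energy in the gas phase, the change from B3LYP-D3(BJ)/def2-SVP to B3LYP-D3(BJ)/6-31G(d)//B3LYP-D3(BJ)/def2-SVP moves the barrier, counted from the separated molecules, by 0.3 kcal/mol, which counts as about the same. Next on the board, in electronic energy in the gas phase, the change from B3LYP-D3(BJ)/def2-SVP to PBE0-D3(BJ)/def2-TZVP//B3LYP-D3(BJ)/def2-SVP raises the barrier, counted from the separated molecules, by 2.1 kcal/mol. For the remaining level, in electronic energy in the gas phase, the change from B3LYP-D3(BJ)/def2-SVP to ωB97M-V/def2-TZVP//B3LYP-D3(BJ)/def2-SVP raises the barrier, counted from the separated molecules, by 6.9 kcal/mol.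

Then we write the barriers themselves in one row on the board: keeping the structures of the saddle point and of the minima on both sides as B3LYP-D3(BJ)/def2-SVP gave them, the barrier in electronic energy above the separated molecules in the gas phase is 11.1 kcal/mol at B3LYP-D3(BJ)/def2-SVP, 21.7 kcal/mol at B3LYP/6-31G(d), 10.8 kcal/mol at B3LYP-D3(BJ)/6-31G(d), 13.3 kcal/mol at PBE0-D3(BJ)/def2-TZVP and 18.0 kcal/mol at ωB97M-V/def2-TZVP.

And how does the product side stand against the separated reactants? At the geometry's own level we find a -47.7 kcal/mol reaction energy in electronic energy between the separate, relaxed molecules of the two sides at B3LYP-D3(BJ)/def2-SVP in the gas phase. The first single point yields a -38.6 kcal/mol reaction energy in electronic energy between the separate, relaxed molecules of the two sides at B3LYP/6-31G(d)//B3LYP-D3(BJ)/def2-SVP in the gas phase. Beside it we write a -47.7 kcal/mol reaction energy in electronic energy between the separate, relaxed molecules of the two sides at B3LYP-D3(BJ)/6-31G(d)//B3LYP-D3(BJ)/def2-SVP in the gas phase. Below that goes a -50.1 kcal/mol reaction energy in electronic energy between the separate, relaxed molecules of the two sides at PBE0-D3(BJ)/def2-TZVP//B3LYP-D3(BJ)/def2-SVP in the gas phase. The row closes with a -48.5 kcal/mol reaction energy in electronic energy between the separate, relaxed molecules of the two sides at ωB97M-V/def2-TZVP//B3LYP-D3(BJ)/def2-SVP in the gas phase.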